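`C[BH-:4](C)[O+:6]=[CH2:9]`

H4-C9 is the bond to be made and B4-H4 the bond to be broken in `C[BH-:4](C)[O+:6]=[CH2:9]>>C[B:4](C)[O:6][CH3:9]`. As drawn, from left to right, this step is a hydride shift from boron to carbon in the Lewis adduct of a borane and a carbonyl compound. The reactant, `[CH2:9]=[O+:6][BH-:4](C)C`, is the adduct of dimethylborane and formaldehyde. Its boron, B4, carries two methyl groups, the hydrogen H4 and the oxygen O6, and bears the formal negative charge. O6 bears the formal positive charge and is joined by a double bond to C9, a methylene carbon with two hydrogens of its own. The product, `[CH3:9][O:6][B:4](C)C`, is methoxydimethylborane, a neutral molecule with no formal charge on any atom. H4 passes from B4 to C9, and the new H4-C9 bond gives C9 three hydrogens as the carbon of a methoxy group. B4-H4 is lost, which leaves B4 with three neighbours: its two methyl groups and O6. C9-O6 drops to a single bond, and O6 stands between B4 and C9 with two single bonds. By reaction energy is meant the difference between the reactant and the product, each at its lowest located minimum; the geometries come from B3LYP-D3(BJ)/def2-SVP and stay the same at both levels; the comparison is of electronic energies in the gas phase. This step's reaction energy reads -54.6 kcal/mol at M06-2X/def2-TZVP and -52.3 kcal/mol at ωB97M-V/def2-TZVP; that is a shift of +2.3 kcal/mol. Over 253 counted steps of this class, the shift has a median of +2.2 kcal/mol, eight of ten from +1.8 kcal/mol to +2.6 kcal/mol; this step, one of those counted, lies inside that span. For a further step in this class, its reaction energy at M06-2X/def2-TZVP plus 2.2 kcal/mol stands for the one at ωB97M-V/def2-TZVP, with a margin of 0.4 kcal/mol, as far as that span reaches from the median; what the margin covers is the shift's spread among the counted steps, not the error of either level. On this step: -54.6 kcal/mol plus 2.2 kcal/mol gives -52.4 kcal/mol; the calculation at ωB97M-V/def2-TZVP has -52.3 kcal/mol, 0.1 kcal/mol away, inside the margin.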